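What can be read off the drawing alone? The alcohol `N[CH2:7][CH:6]([OH:2])CO` carries its hydroxyl group, O2 with H2, on C6. C6 also bears a hydroxymethyl group and is joined to the methylene carbon C7, which holds an amino group. The partner is the imine `[CH2:8]=[NH:5]`, in which N5 is doubly bonded to the methylene carbon C8. The products are the aldehyde `[O:2]=[CH:6]CO` and the diamine `N[CH2:7][CH2:8][NH2:5]`. Comparing the two sides names the changes. C8-C7 forms and N5-H2 forms. C6-C7 breaks and O2-H2 breaks. C6-O2 rises to a double bond, and C8-N5 drops to a single bond. The reacting atoms H2, O2, C6, C7, C8 and N5 close a ring of six at the transition state.

What would one think of this with no number at hand? The forecaster reasoned that a strong carbon-carbon bond has to be given up within a neutral closed loop, so the barrier should be high. It thought that the amino group on C7 would ease the departure of that carbon, and that the imine would be a willing receiver. The forecaster argued that the hydrogen is the lightest and most mobile piece and that the nitrogen is basic, so N5-H2 should change before C6-C7. It pictured the path as two stages, with hydrogen transfer expected to precede the reorganisation of the carbon skeleton. The forecaster judged that the heavy-atom bonds would remain incomplete at the saddle point, and it concluded that the transition state would be late.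

To test any of this, conventions have to be fixed. For what comes next, the charges are IAO charges and the bond orders are of Wiberg's kind, in the IAO basis. As for the energies, energies are given in electronic energy at B3LYP-D3(BJ)/def2-SVP in the gas phase, unless something else is named, and a barrier is counted from the complex of the two partners.

Where does H2 stand between O2 and N5 on the way up, and what holds C7? The calculation finds that at 26% of the stretch of the path in which the bonds change the electronic energy at B3LYP-D3(BJ)/def2-SVP in the gas phase is 49.8 kcal/mol above the complex of the two partners, with C8-C7 at 2.55 Å (bond order 0.06), N5-H2 at 1.34 Å (0.37), C6-C7 at 1.99 Å (0.76), O2-H2 at 1.16 Å (0.52).

How high is the top? The path's own summit is a 61.7 kcal/mol barrier in electronic energy above the complex of the two partners at B3LYP-D3(BJ)/def2-SVP in the gas phase. A second level on the same geometry gives a 69.2 kcal/mol barrier in electronic energy above the complex of the two partners at ωB97M-V/def2-TZVP//B3LYP-D3(BJ)/def2-SVP in the gas phase. On the height, the blind forecast of 43.0 kcal/mol for the barrier in electronic energy above the complex of the two partners at B3LYP-D3(BJ)/def2-SVP in the gas phase lies 18.7 kcal/mol under the calculated value.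

Where on the path does that summit lie? The transition state lies at 43% of the stretch of the path in which the bonds change. The blind forecast that the transition state would be late does not hold: judged by how far the bond changes have come, the transition state is central.

Which changes can be put in sequence? For the hydrogen and the new carbon-carbon bond, along the path N5-H2 changes before C8-C7. The two bonds to H2 deserve their own question, and the answer is that along the path O2-H2 and N5-H2 change together. Now the hydrogen against the breaking carbon-carbon bond: the blind forecast that N5-H2 would change before C6-C7 along the path has the numbers leaning in its favour: the bond orders on the way up put N5-H2 ahead, though the lead is not wide enough on every measure for a firm call. Regarding the number of stages, the forecast that the path would run in two stages does not hold: the path runs in one stage.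

What is left to look at near the product end? The thing to check is the contact of C7 with C8, and how much remains between C7 and C6. In the computed path, at 99% of the stretch of the path in which the bonds change the electronic energy at B3LYP-D3(BJ)/def2-SVP in the gas phase is 17.1 kcal/mol above the complex of the two partners, with C8-C7 at 1.71 Å (bond order 0.90), N5-H2 at 1.03 Å (0.88), C6-C7 at 2.63 Å (0.03), O2-H2 at 1.89 Å (0.05).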